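`O=c1o[cH:6][cH:1][cH:3][cH:9]1.CC/[CH:2]=[CH:7]\C`

Two bonds have to be made in this step, C9-C7 and C6-C2, and the drawing has no bond that must break outright. Here is the reaction: `O=c1o[cH:6][cH:1][cH:3][cH:9]1.CC/[CH:2]=[CH:7]\C>>CC[C@@H:2]1[C@H:6]2OC(=O)[C@H:9]([CH:3]=[CH:1]2)[C@@H:7]1C`. As drawn, from left to right, this step is a Diels-Alder reaction of a 2-pyrone with an alkene. By bond order is meant the Wiberg bond order in the IAO basis.

Read the left-hand partner with me. Its six-membered ring holds one oxygen atom and a carbonyl carbon side by side, along with four ring carbons that each carry a hydrogen. You can walk round those four by their labels: C6 is bonded to the ring oxygen, then come C1 and C3, and C9 is bonded to the carbonyl carbon. As drawn, double bonds join C6 to C1 and C3 to C9, while a single bond joins C1 to C3. Now the right-hand partner, the alkene: C2 carries an ethyl group, C7 carries a methyl group, and a double bond joins the two.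

Turn to the right-hand side of the arrow. You see that C6 is now bonded to C2 and C9 to C7, so a new carbon ring closes through C6, C1, C3, C9, C7 and C2. The ring oxygen and the carbonyl carbon remain as a bridge between C6 and C9. The drawing shows the other changes as well: C7-C2 drops to a single bond, C1-C6 drops to a single bond, C9-C3 drops to a single bond, and C3-C1 rises to a double bond.

The path has a single stage. The level here is B3LYP-D3(BJ)/def2-SVP in the gas phase and the kind of energy electronic energy, save where another is named; a barrier is measured from the complex of the two partners.

Where on that path does the transition state lie? 47% of the stretch of the path in which the bonds change lies before the transition state. Look at C9 and C7, and at C6 and C2, right there: 47% of the way along the stretch of the path in which the bonds change the electronic energy at B3LYP-D3(BJ)/def2-SVP in the gas phase lies 22.6 kcal/mol above the complex of the two partners; C9-C7 measures 2.28 Å (bond order 0.35), C6-C2 measures 2.15 Å (0.41).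

How high is the barrier, then? The calculation finds a 22.6 kcal/mol barrier above the complex of the two partners, in electronic energy at B3LYP-D3(BJ)/def2-SVP in the gas phase. Beside it stands a 25.2 kcal/mol barrier above the complex of the two partners, in electronic energy at ωB97M-V/def2-TZVP//B3LYP-D3(BJ)/def2-SVP in the gas phase.

And how far have the bonds come at this transition state? Judged by how far the bond changes have come, the transition state is early.

Now look past the barrier, at the same atoms, C9 and C7, C6 and C2: 77% of the way along the stretch of the path in which the bonds change the electronic energy at B3LYP-D3(BJ)/def2-SVP in the gas phase lies 7.8 kcal/mol above the complex of the two partners; C9-C7 measures 1.99 Å (bond order 0.71), C6-C2 measures 1.80 Å (0.81).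

Note that the point at 77% of that stretch is not the path's end: its energy stands 25.8 kcal/mol above the minimum at the product end of the path. The step has a reaction energy of -18.0 kcal/mol between the minima at the two ends of the path, in electronic energy at B3LYP-D3(BJ)/def2-SVP in the gas phase.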